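Exam question: trace the step `C[N:8](C)Cc1ccco1.CC(=O)[CH2:5][Br:1]>>CC(=O)[CH2:5][N+:8](C)(C)Cc1ccco1.[Br-:1]` along its path from the reactant end to the product end, and state where the transition state lies and how high the barrier is.

Answer: start with the structures. In `C[N:8](C)Cc1ccco1` the nitrogen N8 carries three carbon groups: two methyl groups and a methylene group, and that methylene group joins N8 to a furan ring. N8 bears no hydrogen and no formal charge. In `CC(=O)[CH2:5][Br:1]` the carbon C5 is a methylene carbon with two neighbours besides its hydrogens: a carbonyl carbon, which also carries a methyl group, and Br1. On the right of the arrow, `CC(=O)[CH2:5][N+:8](C)(C)Cc1ccco1` has four carbon groups on N8, C5 being the new one, and N8 bears a positive formal charge. Br1 stands alone as `[Br-:1]`, a bromide ion with a negative formal charge. Two bonds change in this step: N8-C5 forms and C5-Br1 breaks. The carbonyl group, the two methyl groups and the furan ring appear unchanged on both sides of the arrow.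

The step drawn here, read from left to right, is a Menshutkin reaction (an amine with an alkyl halide). The path has a single stage.

Energies and bond orders come next, and both need a convention. Unless something else is named, an energy here is an electronic energy at B3LYP-D3(BJ)/ma-def2-SVP (with p functions on hydrogen) in a conductor-like polarizable continuum model of acetonitrile, and a barrier is counted from the complex of the two partners; the geometries were optimised in that medium too. Bond orders are Wiberg bond orders in the IAO basis and charges are IAO charges.

The atoms to watch along the climb are N8, C5 and Br1. In the calculation, 24% into the stretch of the path in which the bonds change, the electronic energy at B3LYP-D3(BJ)/ma-def2-SVP (with p functions on hydrogen) in a conductor-like polarizable continuum model of acetonitrile stands at 6.8 kcal/mol above the complex of the two partners; N8-C5 is 2.41 Å long (bond order 0.16), C5-Br1 is 2.24 Å long (0.69).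

Where does the transition state lie? The transition state lies at 40% of the stretch of the path in which the bonds change. What are the lengths and bond orders of N8-C5 and C5-Br1 at that place? 40% into the stretch of the path in which the bonds change, the electronic energy at B3LYP-D3(BJ)/ma-def2-SVP (with p functions on hydrogen) in a conductor-like polarizable continuum model of acetonitrile stands at 8.3 kcal/mol above the complex of the two partners; N8-C5 is 2.25 Å long (bond order 0.30), C5-Br1 is 2.39 Å long (0.52). How far have the two bonds changed at the transition state? The two forming and breaking bonds have made 38% of their change in bond order at the transition state, on average: by that measure (under 40% early, over 60% late) it is early; where it lies on the way, in per cent of the stretch, is another measure.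

How high is the barrier? The calculation finds an 8.3 kcal/mol barrier in electronic energy above the complex of the two partners at B3LYP-D3(BJ)/ma-def2-SVP (with p functions on hydrogen) in a conductor-like polarizable continuum model of acetonitrile. Beside it stands a 13.9 kcal/mol barrier in electronic energy above the complex of the two partners at ωB97M-V/def2-TZVP//B3LYP-D3(BJ)/ma-def2-SVP (with p functions on hydrogen) in a conductor-like polarizable continuum model of acetonitrile.

On the product side of the transition state, the atoms to read are again N8, C5 and Br1. In the computed path, 95% into the stretch of the path in which the bonds change, the electronic energy at B3LYP-D3(BJ)/ma-def2-SVP (with p functions on hydrogen) in a conductor-like polarizable continuum model of acetonitrile stands at 11.9 kcal/mol below the complex of the two partners; N8-C5 is 1.65 Å long (bond order 0.84), C5-Br1 is 2.89 Å long (0.06). The point at 95% of that stretch is not the path's end: its energy stands 12.4 kcal/mol above the minimum at the product end of the path. The step comes with a reaction energy of -24.3 kcal/mol in electronic energy between the minima at the two ends of the path at B3LYP-D3(BJ)/ma-def2-SVP (with p functions on hydrogen) in a conductor-like polarizable continuum model of acetonitrile.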